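What barriers does the calculation give for the two ring openings of `CC(=O)O[C@@H:6]1[C:8](=O)[CH:3]=[C:7]1Cl`, one to the Z-alkene and one to the E-alkene, and what sets their transition states apart?

Answer. Begin with the drawn reactant. It is a four-membered ring with a ketone in it, and a chlorine and an acetoxy group stand on adjacent ring carbons. C6 bears the acetoxy group and one hydrogen. On one side C6 is joined to C8, the carbonyl carbon, and on the other to C7, which bears the chlorine. C3 carries one hydrogen and is joined to C7 by the double bond of the ring.

Now the bonds. C8-C6 breaks, and that opens the ring. C7-C6 rises to a double bond, C8-C3 rises to a double bond, and C3-C7 drops to a single bond. C8 becomes the ketene carbon attached to C3. Both paths share this list of bonds and start from one reactant. The Z-alkene path is written `CC(=O)O[C@@H:6]1[C:8](=O)[CH:3]=[C:7]1Cl>>CC(=O)O/[CH:6]=[C:7](\Cl)[CH:3]=[C:8]=O`, and the E-alkene path is written `CC(=O)O[C@@H:6]1[C:8](=O)[CH:3]=[C:7]1Cl>>CC(=O)O/[CH:6]=[C:7](/Cl)[CH:3]=[C:8]=O`. The fork lies in the arrangement around the new double bond. In `CC(=O)O/[CH:6]=[C:7](\Cl)[CH:3]=[C:8]=O` the acetoxy group and the chlorine stand on one side of C7-C6, and in `CC(=O)O/C=C(/Cl)C=C=O` they stand on opposite sides.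

The forecaster reasoned that the choice would rest on the way C6 turns as the ring opens. It reasoned that an outward turn of the acetoxy group would give the Z-alkene, and that an inward turn would give the E-alkene. The forecaster argued that the oxygen on C6 would act as a lone-pair donor. An inward donor should meet repulsion, with its filled orbital placed where the breaking bond would be turning into a pi system. An outward donor should avoid that and might even help the transition state. The forecaster thought that the ester carbonyl would temper this donation without reversing it. An inward turn should also push the acetoxy group toward C3 and the forming ketene. The forecaster judged that the chlorine on C7 would be a spectator. The forecaster expected that the Z-alkene path would have the lower barrier, and it expected a clear gap between the two.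

The energies now. The level is ωB97M-V/def2-TZVP//B3LYP-D3(BJ)/def2-SVP in the gas phase and the energies are given in electronic energy, unless something else is named; a barrier is counted from the reactant at its lowest located minimum. The blind forecast that the Z-alkene path would have the lower barrier holds: the barrier in electronic energy above the reactant at its lowest located minimum at ωB97M-V/def2-TZVP//B3LYP-D3(BJ)/def2-SVP in the gas phase on the E-alkene path, 34.4 kcal/mol, is higher than that on the Z-alkene path, 24.2 kcal/mol. On the size of the gap, the blind forecast of 5.0 kcal/mol for the gap by which the Z-alkene path would lie below the other, both barriers taken in electronic energy above the reactant at its lowest located minimum at ωB97M-V/def2-TZVP//B3LYP-D3(BJ)/def2-SVP in the gas phase, came out 5.2 kcal/mol too small. The Z-alkene path is favoured over the E-alkene path, of the paths computed. In one figure, the barrier in electronic energy above the reactant at its lowest located minimum at ωB97M-V/def2-TZVP//B3LYP-D3(BJ)/def2-SVP in the gas phase of the Z-alkene path lies 10.2 kcal/mol below that of the E-alkene path.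

What then separates the two transition states? By bond order is meant the Wiberg bond order in the IAO basis, at B3LYP-D3(BJ)/def2-SVP. The transition state is central in both paths. The breaking bond is the one to inspect, and the share of its change in bond order that C8-C6 has made at the E-alkene transition state, 60%, and that at the Z-alkene transition state, 57%, are about the same.

The two product sides come next. The reaction energy in electronic energy between the separate, relaxed molecules of the two sides at ωB97M-V/def2-TZVP//B3LYP-D3(BJ)/def2-SVP in the gas phase on the E-alkene path, -2.0 kcal/mol, and that on the Z-alkene path, -1.2 kcal/mol, are about the same.

A second set of barriers stands beside these: the barrier in electronic energy above the reactant at its lowest located minimum at B3LYP-D3(BJ)/def2-SVP in the gas phase on the E-alkene path, 30.1 kcal/mol, is higher than that on the Z-alkene path, 20.2 kcal/mol.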